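`[CuH:3]<-1(<-[C]2N(c3c(cc(cc3C)C)C)C=CN2c2c(C)cc(C)cc2C)<-[CH:4](=[CH2:2]1)Cn1/c(scc1-c1c(C)cc(cc1)C)=N/C(c1ccccc1)=O`

Next to copper I find a carbene carbon, the hydride H3, and the alkene carbons C4 and C2 held side-on. I write the step down. `[CuH:3]<-1(<-[C]2N(c3c(cc(cc3C)C)C)C=CN2c2c(C)cc(C)cc2C)<-[CH:4](=[CH2:2]1)Cn1/c(scc1-c1c(C)cc(cc1)C)=N/C(c1ccccc1)=O>>[Cu:3](<-[C]1N(C=CN1c1c(cc(cc1C)C)C)c1c(C)cc(cc1C)C)[CH2:2][CH2:4]Cn1c(-c2c(cc(C)cc2)C)cs/c1=N\C(=O)c1ccccc1`. What happens here is the shift of a hydride from copper to the inner carbon of a bound alkene. C2 is the end carbon, with two hydrogens. C4 is the inner one, and its side chain ends in a five-membered ring with nitrogen and sulfur in it. That ring carries a dimethylphenyl group and a benzoyl imine, and the imine nitrogen sits on the ring carbon between nitrogen and sulfur. Both groups stay untouched in the drawing. The ligands on Cu3 at the start include a dimesityl imidazolylidene carbene. OrbMol v2 (a neural network potential) supplied the energies and geometries; the potential was trained to reproduce ωB97M-V/def2-TZVPD, and geometries and energies carry a correction from a small network, which learned at that level from related steps but from none that leave copper on the end carbon. As the drawing has it, C4-H3 forms while Cu3-H3 and Cu3-C4 break. Cu3 stays on C2 in the drawing, and the end is a copper alkyl with a saturated chain.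

Some things stay open for me. Which way does the hydride add? The direction of addition was fixed by the drawing and not chosen by the calculation, and the direction with Cu3 on C4 is not covered here. Was another group of the molecule in play? No other reactive group of the molecule was examined. Which spin state do I use? All three points were calculated as singlets.

I walk the shape now, point by point. I watch H3 on copper first. Cu3-H3 is 1.57 Å in the reactant form and 1.64 Å in the transition state. Next, the new contact. At the transition state C4-H3 is 1.55 Å. I check the remaining hold of copper and then the alkene. Cu3-C4 runs from 2.05 Å in the reactant form to 2.04 Å at the saddle point. C4-C2 runs from 1.38 Å in the reactant form to 1.44 Å in the transition structure. For the product form, I stop at the drawing. No bond lengths are given for the end, as too few were checked.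

Now the energies. Barriers count from the starting form, as gas-phase electronic energy. I read the barrier as a climb of 16.0 kcal/mol to the saddle point. The barrier belongs to one starting conformer. The end lies 19.7 kcal/mol below the start, and I note 35.7 kcal/mol for the reverse step. Electronic energies include no zero-point energy, while a hydrogen moves in this step. I end with the frame of my walk. This is one step of the cycle, from a complex treated as formed.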